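Which bonds have to be made and broken in `C/[N+:7]([CH2-:4])=[CH:1]\C#N.CO[C:8]#[C:9]C>>CO[C:8]1=[C:9](C)[C@H:1](C#N)[N:7](C)[CH2:4]1`, and how high is the barrier of this step?

As drawn, from left to right, this step is a 1,3-dipolar cycloaddition of an azomethine ylide to an alkyne.

The bonds to make are C1-C9 and C4-C8, and the list of bonds to break is empty. In the ylide `[CH2-:4]/[N+:7](C)=[CH:1]/C#N`, N7 carries a methyl group and the formal positive charge. It is joined to C4, a methylene end with the formal negative charge, and by a double bond to C1, which bears one hydrogen and the cyano group. The alkyne `C[C:9]#[C:8]OC` has its triple bond between C8, which bears the methoxy group, and C9, which bears a methyl group. In the product `CO[C:8]1=[C:9](C)[C@H:1](C#N)[N:7](C)[CH2:4]1` a new five-membered ring runs through N7, C4, C8, C9 and C1, and the formal charges are gone. C8-C9 drops to a double bond. The carbon-nitrogen double bond of the ylide is drawn single there, and C1, now bonded to C9, is a stereocentre.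

Counted from the complex of the two partners: electronic energies, gas phase, geometries from B3LYP-D3(BJ)/def2-SVP throughout. From B3LYP-D3(BJ)/def2-SVP to ωB97M-V/def2-TZVP this step's barrier goes from 7.4 kcal/mol to 8.6 kcal/mol: by +1.2 kcal/mol. In its class the 37 steps computed alike have a median move of +0.9 kcal/mol; between -0.1 kcal/mol and +1.5 kcal/mol fall eight of ten moves: this step lies inside that span. The median move of the class, +0.9 kcal/mol, falls short of the allowance in size, so the allowance weighs more; for a next step computed alike, put the ωB97M-V/def2-TZVP barrier at the B3LYP-D3(BJ)/def2-SVP barrier plus the class's median, allowance 1.0 kcal/mol: among the steps counted the allowance covered eight of ten or more. This step's own barriers, 7.4 kcal/mol at B3LYP-D3(BJ)/def2-SVP and 8.6 kcal/mol at ωB97M-V/def2-TZVP, differ by 1.2 kcal/mol; after the median is added the sum, 8.3 kcal/mol, stands 0.3 kcal/mol away, within the allowance. This step is one of the 37 steps counted.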